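The forecaster could see the drawn structures, the list of bonds that change, the level of theory and the medium; no number of the calculation was available to it. The reactant `C=[C:3]1O[CH:8]=[C:7](N)[N:6]1C` is a five-membered ring that holds an oxygen atom, C8, C7, N6 and C3. C3 bears a methylene group outside the ring, C7 bears an amino group, and N6 bears a methyl group. In the product `C=[C:3]1O[CH:8]1/[C:7](N)=[N:6]/C` the ring has three members: C3, the oxygen atom and C8. Between the two pictures C3-C8 forms and N6-C3 breaks. N6-C7 rises to a double bond, and C7-C8 drops to a single bond. The four reacting atoms C3, N6, C7 and C8 make up a ring of four atoms at the transition state.

The forecaster reasoned that this shift of C3 from N6 to C8 would gain no new pi system to stabilise the transition state, so it expected a costly step. It thought that the amino group and the methyl group should help only through the two nitrogen atoms of the developing side chain. The forecaster judged C3 to be a poor electrophile toward C8, and it expected this mismatch to raise the barrier. It also argued that the planar ring would have to twist before C8 could reach C3. The forecaster assumed that a three-membered ring bought at the expense of a five-membered one should cost energy, so it expected a late transition state. From that, the forecaster inferred that the new bond should be advanced and that the old bond should be stretched somewhat further than the new one.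

The geometry comes next. At the saddle point the calculation gives 1.74 Å for C3-C8 and 1.95 Å for N6-C3 at the transition state. For what follows, charges are IAO charges and bond orders are Wiberg bond orders in the IAO basis, at B3LYP-D3(BJ)/def2-SVP on the data set's geometries. The calculation gives a bond order of 0.53 for C3-C8 at the transition state and a bond order of 0.43 for N6-C3. The two other bonds of the four-membered ring show a bond order of 1.46 for N6-C7 and a bond order of 1.17 for C7-C8. On how far each has come: C3-C8 has made 53% of its change in bond order, and N6-C3 has made 62% of its change in bond order. As a mean, the two forming and breaking bonds have made 57% of their change in bond order on average. The charges found are 0.31 e on C3, -0.29 e on N6 and -0.12 e on C8.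

The question of height remains, and a convention is needed: unless something else is named, an energy here is an electronic energy at B3LYP-D3/TZVP in the gas phase, and a barrier is counted from the reactant as the data set optimised it on its own. The energies are the RGD1 data set's own, at B3LYP-D3/TZVP; the set assigned the saddle point to this reaction with a trained classifier and reports no path followed from it at a DFT level; bond orders and charges are ours, at B3LYP-D3(BJ)/def2-SVP on the data set's geometries. The calculation gives a barrier of 70.8 kcal/mol in electronic energy at B3LYP-D3/TZVP in the gas phase (above the reactant as the data set optimised it on its own). Between the two sides it gives a reaction energy of 16.1 kcal/mol in electronic energy at B3LYP-D3/TZVP in the gas phase (between the molecules of the two sides, each as the data set optimised it on its own). For the back reaction it gives a reverse barrier of 54.7 kcal/mol in electronic energy at B3LYP-D3/TZVP in the gas phase (above the product as the data set optimised it on its own).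

The verdicts are taken item by item. On the forming bond: the blind forecast of 2.00 Å for C3-C8 at the transition state came out 0.26 Å too long. On the breaking bond: the forecast of 2.15 Å for N6-C3 came out 0.20 Å too long. On the position of the saddle point: the blind forecast that the transition state would be late does not hold: the saddle point is central. On the height: the blind forecast of 55.0 kcal/mol for the barrier in electronic energy at B3LYP-D3/TZVP in the gas phase (above the reactant as the data set optimised it on its own) came out 15.8 kcal/mol too low.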